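Which bonds have to be made and which broken in this step, `C[Si](C)(C)C[C:4]([C-:6](C#N)[N+:2](C)=[CH2:8])=[O:9]>>C[Si](C)(C)C[C:4]1=[C:6](C#N)[N:2](C)[CH2:8][O:9]1`? As drawn, from left to right, this step is a ring closure of an acyl azomethine ylide to a 4-oxazoline. Read the labels and you have the answer: C8-O9 forms, and it is the one new bond on the product side. Which bond is gone? None; no pair of bonded atoms comes apart. C6-C4 rises to a double bond, N2-C8 drops to a single bond, and C4-O9 drops to a single bond.

What are you starting from? An open chain with two formal charges on neighbouring atoms: N2 carries the plus and is double-bonded to C8, and C6 carries the minus. C4 is a carbonyl carbon, with O9 as its oxygen. What do you end with? A neutral five-membered ring made of C4, C6, N2, C8 and O9, with no formal charge on any atom.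

And what sits at the reacting atoms? C8 carries two hydrogens, N2 bears a methyl group, and C6 bears the cyano group. C4 bears the trimethylsilylmethyl group, a methylene carbon joined to a silicon with three methyl groups.

Electronic energies in the gas phase are used throughout; both levels are run on one set of geometries, from B3LYP-D3(BJ)/def2-SVP; each reaction energy is taken between the reactant and the product, each at its lowest located minimum. For this step the calculation gives a reaction energy of -3.3 kcal/mol at B3LYP/def2-SVP and of -2.4 kcal/mol at B3LYP-D3(BJ)/def2-SVP; that is a shift of +0.9 kcal/mol. Over 55 counted steps of this class, the shift has its median at +1.0 kcal/mol; +0.4 kcal/mol to +1.7 kcal/mol holds eight of ten; this step is among those counted and lies inside that span. On a further step of the class, its reaction energy at B3LYP/def2-SVP plus 1.0 kcal/mol stands for the one at B3LYP-D3(BJ)/def2-SVP, allowing 0.7 kcal/mol (how far that span reaches from its median); what the margin covers is the shift's spread among the counted steps, not the error of either level; 0.7 kcal/mol of margin on a median of 1.0 kcal/mol is more than half: what carries to a further step is the direction of the shift more than its size. Worked on this step, -3.3 kcal/mol plus 1.0 kcal/mol makes -2.3 kcal/mol, where B3LYP-D3(BJ)/def2-SVP gives -2.4 kcal/mol, a gap of 0.1 kcal/mol, inside the margin; the rule aside, 0.9 kcal/mol separates the value at B3LYP/def2-SVP from the value at B3LYP-D3(BJ)/def2-SVP.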